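`c1ccc([C:9]#[N+:6][S-:2])cc1.C[C:5]#[C:8]CO`

The bonds to be made are C9-C8 and S2-C5, in the step `c1ccc([C:9]#[N+:6][S-:2])cc1.C[C:5]#[C:8]CO>>C[c:5]1[s:2][n:6][c:9](-c2ccccc2)[c:8]1CO`. C9-N6 and C8-C5 are each drawn as a triple bond on the left and stand as ring bonds on the right. In `[S-:2][N+:6]#[C:9]c1ccccc1`, N6 carries a formal positive charge, S2 carries a formal negative charge, and C9 bears the phenyl group. In `C[C:5]#[C:8]CO`, C5 bears a methyl group and C8 bears a hydroxymethyl group. The product is drawn with a five-membered ring and with no formal charges.

The step drawn here, read from left to right, is a 1,3-dipolar cycloaddition of a nitrile sulfide to an alkyne.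

How high is the barrier on the way from the two molecules to that ring? And is there one answer, or does the answer depend on the kind of energy quoted? A convention has to come before any value. Unless something else is named, barriers are counted from the separated molecules and given in electronic energy, in the gas phase, at ωB97M-V/def2-TZVP//B3LYP-D3(BJ)/def2-SVP. For this saddle point, the calculation arrives at a barrier that comes to 12.7 kcal/mol above the separated molecules, in electronic energy at ωB97M-V/def2-TZVP//B3LYP-D3(BJ)/def2-SVP in the gas phase.

That value holds the bare electronic energy and nothing else. What becomes of it as each further term enters? Zero-point energy comes in first. With this term, the saddle point stands at a barrier that comes to 13.4 kcal/mol above the separated molecules, in electronic energy with zero-point energy at ωB97M-V/def2-TZVP//B3LYP-D3(BJ)/def2-SVP in the gas phase. Going from electronic energy to electronic energy with zero-point energy at B3LYP-D3(BJ)/def2-SVP in the gas phase moves the barrier, counted from the separated molecules, by 0.7 kcal/mol: the two values count as about the same.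

What does the enthalpy give for the same saddle point? The computed value is a barrier that comes to 13.1 kcal/mol above the separated molecules, in enthalpy at ωB97M-V/def2-TZVP//B3LYP-D3(BJ)/def2-SVP in the gas phase. Going from electronic energy to enthalpy at B3LYP-D3(BJ)/def2-SVP in the gas phase moves the barrier, counted from the separated molecules, by 0.4 kcal/mol: the two values count as about the same.

The next question concerns the free energy. The free energy of activation is the Gibbs free energy of the saddle point minus that of the separated molecules, each taken at a stated temperature and standard state. With harmonic modes, the calculation reaches a barrier that comes to 26.4 kcal/mol above the separated molecules, in free energy (harmonic, 1 atm) at ωB97M-V/def2-TZVP//B3LYP-D3(BJ)/def2-SVP in the gas phase. Going from electronic energy to free energy (harmonic, 1 atm) at B3LYP-D3(BJ)/def2-SVP in the gas phase raises the barrier, counted from the separated molecules, by 13.7 kcal/mol.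

Does the treatment of the low modes change that value? Low modes after Grimme give a barrier that comes to 26.7 kcal/mol above the separated molecules, in free energy (low modes after Grimme, 1 atm) at ωB97M-V/def2-TZVP//B3LYP-D3(BJ)/def2-SVP in the gas phase. Going from electronic energy to free energy (low modes after Grimme, 1 atm) at B3LYP-D3(BJ)/def2-SVP in the gas phase raises the barrier, counted from the separated molecules, by 14.0 kcal/mol.

What remains is the standard state, which is a choice of its own. With harmonic modes, the saddle point now stands at a barrier that comes to 24.5 kcal/mol above the separated molecules, in free energy (harmonic, 1 M) at ωB97M-V/def2-TZVP//B3LYP-D3(BJ)/def2-SVP in the gas phase. Going from electronic energy to free energy (harmonic, 1 M) at B3LYP-D3(BJ)/def2-SVP in the gas phase raises the barrier, counted from the separated molecules, by 11.8 kcal/mol. Low modes after Grimme give a barrier that comes to 24.9 kcal/mol above the separated molecules, in free energy (low modes after Grimme, 1 M) at ωB97M-V/def2-TZVP//B3LYP-D3(BJ)/def2-SVP in the gas phase. Going from electronic energy to free energy (low modes after Grimme, 1 M) at B3LYP-D3(BJ)/def2-SVP in the gas phase raises the barrier, counted from the separated molecules, by 12.2 kcal/mol.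

Where does the step lead, once the saddle point is passed? The path ends at `Cc1snc(-c2ccccc2)c1CO`, the ring drawn at the start.

The step shows a reaction energy that comes to -69.0 kcal/mol between the minima at the two ends of the path, in electronic energy at B3LYP-D3(BJ)/def2-SVP in the gas phase.

The step shows a reaction energy that comes to -76.9 kcal/mol between the minima at the two ends of the path, in electronic energy at ωB97M-V/def2-TZVP//B3LYP-D3(BJ)/def2-SVP in the gas phase.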